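How high is the barrier for this azide and this alkene, and how much does that number depend on the level of theory?

Start from the drawing: `Cc1ccc([N:4]=[N+:2]=[N-:6])cc1.C/[CH:5]=[CH:7]\[N+](=O)[O-]>>Cc1ccc([N:4]2[N:2]=[N:6][C@H:5](C)[C@@H:7]2[N+](=O)[O-])cc1`. N4 carries the methyl-substituted benzene ring, and N6 is the terminal nitrogen of the azide. On the alkene, C5 carries a methyl group and C7 carries the nitro group. In the product, N4-C7 and N6-C5 are new bonds, while C7-C5 and N4-N2 each drop to a single bond. The step drawn here, read from left to right, is a 1,3-dipolar cycloaddition of an azide to an alkene. At the saddle point the reacting atoms form a ring of five atoms.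

That saddle point and the minima on both sides were optimised at B3LYP-D3(BJ)/def2-SVP, and every other level here is a single point on those geometries. Two questions stand open. How high is the barrier at the geometry's own level? And what does each further level give on those structures?

Unless the sentence names something else, read every energy as electronic energy at B3LYP-D3(BJ)/def2-SVP in the gas phase and every barrier as measured from the separated molecules. For the geometry's own level, the calculation gives a barrier that comes to 11.7 kcal/mol above the separated molecules, in electronic energy at B3LYP-D3(BJ)/def2-SVP in the gas phase. The same step has a -29.7 kcal/mol reaction energy between the separate, relaxed molecules of the two sides, in electronic energy at B3LYP-D3(BJ)/def2-SVP in the gas phase.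

Now take one functional through three basis sets, starting with ωB97X-D/def2-SVP. This single point yields a barrier that comes to 16.4 kcal/mol above the separated molecules, in electronic energy at ωB97X-D/def2-SVP//B3LYP-D3(BJ)/def2-SVP in the gas phase. Beside it stands a -36.8 kcal/mol reaction energy between the separate, relaxed molecules of the two sides, in electronic energy at ωB97X-D/def2-SVP//B3LYP-D3(BJ)/def2-SVP in the gas phase. Set against B3LYP-D3(BJ)/def2-SVP, ωB97X-D/def2-SVP//B3LYP-D3(BJ)/def2-SVP raises the barrier, counted from the separated molecules, by 4.7 kcal/mol; both barriers are in electronic energy in the gas phase.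

What does ωB97X-D/6-311+G(d,p) give? It yields a barrier that comes to 17.5 kcal/mol above the separated molecules, in electronic energy at ωB97X-D/6-311+G(d,p)//B3LYP-D3(BJ)/def2-SVP in the gas phase. Beside it stands a -33.6 kcal/mol reaction energy between the separate, relaxed molecules of the two sides, in electronic energy at ωB97X-D/6-311+G(d,p)//B3LYP-D3(BJ)/def2-SVP in the gas phase. Set against B3LYP-D3(BJ)/def2-SVP, ωB97X-D/6-311+G(d,p)//B3LYP-D3(BJ)/def2-SVP raises the barrier, counted from the separated molecules, by 5.8 kcal/mol; both barriers are in electronic energy in the gas phase.

And ωB97X-D/def2-TZVP? Here the computed step has a barrier that comes to 20.9 kcal/mol above the separated molecules, in electronic energy at ωB97X-D/def2-TZVP//B3LYP-D3(BJ)/def2-SVP in the gas phase. With it comes a -30.2 kcal/mol reaction energy between the separate, relaxed molecules of the two sides, in electronic energy at ωB97X-D/def2-TZVP//B3LYP-D3(BJ)/def2-SVP in the gas phase. Set against B3LYP-D3(BJ)/def2-SVP, ωB97X-D/def2-TZVP//B3LYP-D3(BJ)/def2-SVP raises the barrier, counted from the separated molecules, by 9.2 kcal/mol; both barriers are in electronic energy in the gas phase.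

Keep that basis set and change the functional. What does ωB97M-V/def2-TZVP give? It yields a barrier that comes to 18.1 kcal/mol above the separated molecules, in electronic energy at ωB97M-V/def2-TZVP//B3LYP-D3(BJ)/def2-SVP in the gas phase. Beside it stands a -33.8 kcal/mol reaction energy between the separate, relaxed molecules of the two sides, in electronic energy at ωB97M-V/def2-TZVP//B3LYP-D3(BJ)/def2-SVP in the gas phase. Set against B3LYP-D3(BJ)/def2-SVP, ωB97M-V/def2-TZVP//B3LYP-D3(BJ)/def2-SVP raises the barrier, counted from the separated molecules, by 6.4 kcal/mol; both barriers are in electronic energy in the gas phase.

One level remains, M06-2X/def2-TZVP. This single point yields a barrier that comes to 20.5 kcal/mol above the separated molecules, in electronic energy at M06-2X/def2-TZVP//B3LYP-D3(BJ)/def2-SVP in the gas phase. With it comes a -30.1 kcal/mol reaction energy between the separate, relaxed molecules of the two sides, in electronic energy at M06-2X/def2-TZVP//B3LYP-D3(BJ)/def2-SVP in the gas phase. Set against B3LYP-D3(BJ)/def2-SVP, M06-2X/def2-TZVP//B3LYP-D3(BJ)/def2-SVP raises the barrier, counted from the separated molecules, by 8.8 kcal/mol; both barriers are in electronic energy in the gas phase.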